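In the case taken up here the step is drawn as `C[C:9]#[N+:1][N-:2][C:7](c1ccoc1)=[O:8]>>C[c:9]1[n:1][n:2][c:7](-c2ccoc2)[o:8]1`. A methyl group sits on C9, and C9 is tied by a triple bond to N1, which carries the formal positive charge. N2, next along the chain, carries the formal negative charge and is bonded to C7, the carbonyl carbon. C7 also bears a furan ring, attached through a ring carbon, and its double bond goes to O8. These five atoms form an open chain in the drawing, with C9 and O8 at its two ends, and none of them bears a hydrogen.

The step drawn here, read from left to right, is a ring closure of an N-acyl nitrile imine to a 1,3,4-oxadiazole.

The product carries a five-membered ring, with the methyl group and the furan ring as its two substituents. As drawn, the new bond is C9-O8. In the same step C7-O8 drops to a single bond, N2-C7 rises to a double bond, and C9-N1 passes from a triple to a double bond. How far has C9-O8 come at the saddle point? What has become of the three neighbouring bonds by then? And what charges do the two atoms of the new bond carry on the way?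

By bond order is meant the Wiberg bond order in the IAO basis, by charge the IAO charge, at B3LYP-D3(BJ)/def2-SVP. The optimised saddle point has C9-O8 at 2.32 Å at the transition state; the finished ring has C9-O8 at 1.37 Å at the product end of the path. The new bond carries a C9-O8 bond order of 0.21 at the transition state, and C9-O8 has made 16% of its change in bond order. Its neighbours show a C7-O8 bond order of 1.59, an N2-C7 bond order of 1.21 and a C9-N1 bond order of 2.27. As to where this structure lies between reactant and product, the transition state is early.

The two atoms of the new bond start from 0.10 e on C9 at the reactant end of the path and -0.50 e on O8. Then come 0.19 e on C9 at the transition state and -0.48 e on O8. As for the course of the path between its two ends, the path runs in one stage.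

How high is the barrier? For the energies, what follows is electronic energy with zero-point energy at ωB97X-D/def2-TZVP on geometries from B3LYP-D3(BJ)/def2-SVP in the gas phase wherever nothing else is named, with each barrier counted from the minimum at the reactant end of the path. The calculation arrives at a barrier of 6.1 kcal/mol in electronic energy with zero-point energy above the minimum at the reactant end of the path at ωB97X-D/def2-TZVP//B3LYP-D3(BJ)/def2-SVP in the gas phase. How does a surrounding continuum bear on this climb? Going from the gas phase to the SMD (solvation model based on density) continuum model of acetonitrile at B3LYP-D3(BJ)/def2-SVP, in electronic energy, raises the barrier, counted from the reactant at its lowest located minimum, by 1.5 kcal/mol. Going from the gas phase to the SMD (solvation model based on density) continuum model of toluene at B3LYP-D3(BJ)/def2-SVP, in electronic energy, raises the barrier, counted from the reactant at its lowest located minimum, by 1.3 kcal/mol. And where does the step end? The path closes with a reaction energy in electronic energy with zero-point energy between the minima at the two ends of the path at ωB97X-D/def2-TZVP//B3LYP-D3(BJ)/def2-SVP in the gas phase that comes to -35.2 kcal/mol.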